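In `C/[N+:6]([O-:5])=[CH:3]/c1ccc(F)cc1.FC(F)(F)[C:7]#[CH:2]>>C[N:6]1[O:5][CH:2]=[C:7](C(F)(F)F)[C@@H:3]1c1ccc(F)cc1`, the nitrone carbon C3 carries one hydrogen and a phenyl ring with a fluorine para to the point of attachment. Its neighbour N6 carries a methyl group and is joined to O5. C3 and N6 share a double bond, N6 has a formal positive charge, and O5, bonded to no other atom, has a formal negative charge. The partner is a terminal alkyne: C2 carries one hydrogen, and C7, at the other end of the triple bond, carries a trifluoromethyl group. The alkyne adds across the two ends of the three-atom unit of C3, N6 and O5. At the carbon end, C3-C7 forms, a new carbon-carbon single bond. At the oxygen end, O5-C2 forms, a new carbon-oxygen single bond. In the same step, C3-N6 drops to a single bond, and C7-C2 drops to a double bond. The product contains a new ring of five atoms, in which the oxygen and the nitrogen are neighbours. N6 and O5 now bear no formal charge, and C3 is a stereocentre with the configuration drawn.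

A card (the numbers of one class's reactions, counted together) of this reaction's class rests on 43 reactions that we have computed ourselves; each is, as drawn, a 1,3-dipolar cycloaddition of a nitrone to an alkyne; without exception they pair a nitrone with a terminal alkyne; where a reaction has more than one path, the card counts the one that bonds the substituted carbon of the alkyne to the carbon end of the dipole. From one of the card's reactions to the next the group on the nitrone's carbon and the group on the triple bond change; nothing else that is drawn differs among them. The level is ωB97M-V/def2-TZVP//B3LYP-D3(BJ)/def2-SVP in the gas phase, the energies are electronic, and a barrier counts from the separated molecules. The barriers on the card centre on a median of 9.8 kcal/mol and, for eight of ten, stay between 7.8 kcal/mol and 16.5 kcal/mol. The card's test on itself: each member is left out in turn and given the median of the others; the mean absolute error is 2.6 kcal/mol, and 53% of the estimates lie within two kcal/mol. For this reaction the estimate, the median of the other members, is 9.9 kcal/mol. This reaction's own calculation finds a barrier of 9.3 kcal/mol. This barrier lies inside the span in which eight of ten of the card's barriers lie. By 0.6 kcal/mol the estimate is too high: a miss smaller than the card's mean error, 2.6 kcal/mol. At the saddle point, eight of ten of the card's reactions show C3-C7 at 2.22 Å to 2.32 Å; estimate 2.25 Å, calculation 2.28 Å; eight of ten of the card's reactions show O5-C2 at 1.95 Å to 2.09 Å; estimate 2.02 Å, calculation 1.98 Å.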